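Start with the ring of atoms in which the bonds change, and read it off the reaction as drawn: `C1C[N+:1]([O-:5])=[CH:8]C1.C[C:3](C)=[CH:6]OC(F)(F)F>>C[C:3]1(C)[O:5][N:1]2CCC[C@@H:8]2[C@H:6]1OC(F)(F)F`. At the saddle point, the reacting atoms O5, N1, C8, C6 and C3 form a ring of five atoms. What do you have on the left? There is the nitrone `[O-:5][N+:1]1=[CH:8]CCC1`, with the positive charge on N1, the negative charge on O5, and C8 double-bonded to N1 inside a five-membered ring. Its partner is the alkene `C[C:3](C)=[CH:6]OC(F)(F)F`, where C3 carries two methyl groups and C6 carries the trifluoromethoxy group. As drawn, from left to right, this step is a 1,3-dipolar cycloaddition of a nitrone to an alkene.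

What must change? C8-C6 forms and O5-C3 forms. C8-N1 drops to a single bond, and C6-C3 drops to a single bond. This saddle point has the exo shape. It was located at B3LYP-D3(BJ)/def2-SVP, where the minima on both sides were optimised too, and every other level you meet in this case is a single point on those geometries.

What is open, then? How high is the barrier? What reaction energy goes with it? And how far do these numbers differ from level to level?

Take one convention along: unless the sentence names something else, read every energy as electronic energy at B3LYP-D3(BJ)/def2-SVP in the gas phase and every barrier as measured from the separated molecules. For the climb to the saddle point, the calculation finds a barrier that comes to 8.2 kcal/mol in electronic energy above the separated molecules at B3LYP-D3(BJ)/def2-SVP in the gas phase. For the whole step you get a -30.9 kcal/mol reaction energy in electronic energy between the separate, relaxed molecules of the two sides at B3LYP-D3(BJ)/def2-SVP in the gas phase.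

Now the single points, one level after another. What does M06-2X/6-31G(d) make of the saddle point? On those geometries you read a barrier that comes to 9.8 kcal/mol in electronic energy above the separated molecules at M06-2X/6-31G(d)//B3LYP-D3(BJ)/def2-SVP in the gas phase. Going from B3LYP-D3(BJ)/def2-SVP to M06-2X/6-31G(d)//B3LYP-D3(BJ)/def2-SVP, in electronic energy in the gas phase, raises the barrier, counted from the separated molecules, by 1.6 kcal/mol. The whole step now carries a -41.8 kcal/mol reaction energy in electronic energy between the separate, relaxed molecules of the two sides at M06-2X/6-31G(d)//B3LYP-D3(BJ)/def2-SVP in the gas phase.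

And PBE0-D3(BJ)/def2-TZVP? Here you read a barrier that comes to 12.9 kcal/mol in electronic energy above the separated molecules at PBE0-D3(BJ)/def2-TZVP//B3LYP-D3(BJ)/def2-SVP in the gas phase. Going from B3LYP-D3(BJ)/def2-SVP to PBE0-D3(BJ)/def2-TZVP//B3LYP-D3(BJ)/def2-SVP, in electronic energy in the gas phase, raises the barrier, counted from the separated molecules, by 4.7 kcal/mol. For the whole step, the calculation has a -30.7 kcal/mol reaction energy in electronic energy between the separate, relaxed molecules of the two sides at PBE0-D3(BJ)/def2-TZVP//B3LYP-D3(BJ)/def2-SVP in the gas phase.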